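Here is today's case, as drawn: `C/[N+:8]([CH2-:6])=[CH:9]/C#N.N#CC[CH:3]=[CH2:7]>>C[N:8]1[CH2:6][C@@H:3](CC#N)[CH2:7][C@@H:9]1C#N`. Hold off on the arrow for a moment and read the groups on the reacting atoms. What does C9 carry? A cyano group and one hydrogen. What stands next door on N8? A methyl group, and N8 also bears the formal positive charge. C6, the other neighbour of N8, is a methylene end with the formal negative charge and no substituent. So the molecule `[CH2-:6]/[N+:8](C)=[CH:9]\C#N` offers you a chain of three atoms, C6, N8 and C9, with a group on N8 and a group on C9.

Now the other molecule, `[CH2:7]=[CH:3]CC#N`. Its double bond joins C3 and C7. C7 is a terminal methylene end with no substituent. C3 carries one hydrogen and a cyanomethyl group, a methylene that links C3 to a cyano group of its own. That cyano group stands one carbon away from C3, while the cyano group of the chain sits directly on C9.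

As drawn, from left to right, this step is a 1,3-dipolar cycloaddition of an azomethine ylide to an alkene.

What has to happen? Read the labels across the arrow. Two new bonds form: C9-C7 and C6-C3. Each one joins an end of the three-atom chain to an end of the alkene: C9 goes to the unsubstituted C7, and C6 goes to C3, the carbon with the cyanomethyl group. C7-C3 drops to a single bond, and so does N8-C9. The formal charges on N8 and C6 are gone on the right of the arrow.

Where does that leave you? With `C[N:8]1[CH2:6][C@@H:3](CC#N)[CH2:7][C@@H:9]1C#N`, a five-membered ring of one nitrogen and four carbons. Walk round it: N8, C6, C3, C7, C9, and back to N8. The methyl group is still on N8, the cyanomethyl group on C3 and the cyano group on C9. C6 and C7 are the two methylene carbons of the ring, and C3 and C9 each keep one hydrogen and are drawn as stereocentres.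

And the transition state between the two sides? Its shape is endo. The calculation traced the path from that saddle point down to both ends.

A bond's progress is the share made of its change in Wiberg bond order from end to end of the path; the energies, electronic, in the gas phase, at B3LYP-D3(BJ)/def2-SVP, count from the complex of the two partners. This step's barrier is 7.3 kcal/mol and its reaction energy -45.5 kcal/mol. The saddle point in numbers: C9-C7 2.43 Å (bond order 0.28) and C6-C3 2.31 Å (bond order 0.32). At the saddle point the two forming bonds have come 30% of their way on the mean; its class, 258 steps computed alike, has a median of 27%, with eight of ten from 20% to 30%: this step lies at the upper edge of that span, within a point of its end. Of these steps the half with a reaction energy of -43.0 kcal/mol or under has its saddle points at a median of 26%, the other half at 27%: within a point of each other: in this class the two halves do not part; this step is of the more downhill half. Three classes, computed alike and ordered by their median reaction energies, each with that median and, behind it, the median of how far the bonds have come at its saddle points: this step's own class, 258 steps: -43.0 kcal/mol, 27%; 415 steps of the kind a 1,3-dipolar cycloaddition of a nitrone to an alkene: -20.9 kcal/mol, 39%; 34 steps of the kind a Nazarov cyclisation: -2.8 kcal/mol, 45%. In this step's class the bonds have come within 7 points of the class's median in eight of ten or more of the steps: so much to allow for on a next step of the class. On the same geometries the more reliable ωB97M-V/def2-TZVP puts this step's reaction energy about 7 kcal/mol lower than B3LYP-D3(BJ)/def2-SVP does, which would make it about -52 kcal/mol. At ωB97M-V/def2-TZVP the median reaction energy for this step's class would be about -52 kcal/mol in place of -43.0 kcal/mol.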